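`COC(OC)[C@H:2]1[O:7][C:3](=O)[C:6]1(C)C`

I start with the groups as drawn. C2 carries one hydrogen and the dimethoxymethyl group. C6 carries two methyl groups and nothing else outside the ring. C3 is a carbonyl carbon, and O7 links it to C2. The reactant is `COC(OC)[C@H]1OC(=O)C1(C)C`, and its ring has four atoms, one of them an oxygen.

I see two ways to split this ring, and each breaks two ring bonds. One path is the loss of carbon dioxide: `COC(OC)[C@H:2]1[O:7][C:3](=O)[C:6]1(C)C>>COC(OC)[CH:2]=[C:6](C)C.O=[C:3]=[O:7]`. There C6-C3 breaks and C2-O7 breaks. C6-C2 rises to a double bond, and O7-C3 rises to a double bond. The fragments are the alkene `COC(C=C(C)C)OC` and carbon dioxide, `O=C=O`.

The other path is the loss of a ketene: `COC(OC)[C@@H:2]1[O:7][C:3](=O)[C:6]1(C)C>>COC(OC)[CH:2]=[O:7].C[C:6](C)=[C:3]=O`. There C6-C2 breaks and O7-C3 breaks. C6-C3 rises to a double bond, and C2-O7 rises to a double bond. The fragments are the aldehyde `COC(C=O)OC` and the ketene `CC(C)=C=O`. The reactants drawn for the two paths are mirror images, and either enantiomer can take either path. I note that every ring bond has a part on both paths. A bond that breaks on one gains order on the other.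

What should I expect from the structures alone? The forecaster argued that carbon dioxide would be a very stable fragment and the ketene a much less stable one. It reasoned that the two oxygens of the dimethoxymethyl group would pull electron density from C2. The forecaster thought that C6 would carry positive character on the ketene path. It thought that the two methyl groups would stabilise that charge. The forecaster expected that the carbon dioxide path would have the lower barrier. It expected the methyl help and the electron-poor C2 to narrow the gap between the paths.

Energies are given in electronic energy at ωB97M-V/def2-TZVP//B3LYP-D3(BJ)/def2-SVP in the gas phase, unless something else is named, and a barrier is counted from the reactant at its lowest located minimum. The blind forecast that the loss of carbon dioxide path would have the lower barrier holds: the barrier in electronic energy above the reactant at its lowest located minimum at ωB97M-V/def2-TZVP//B3LYP-D3(BJ)/def2-SVP in the gas phase on the loss of a ketene path, 61.4 kcal/mol, is higher than that on the loss of carbon dioxide path, 45.7 kcal/mol. On the gap between the paths, the blind forecast of 6.0 kcal/mol for the gap by which the loss of carbon dioxide path would lie below the other, both barriers taken in electronic energy above the reactant at its lowest located minimum at ωB97M-V/def2-TZVP//B3LYP-D3(BJ)/def2-SVP in the gas phase, came out 9.7 kcal/mol too small.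

Now I want the saddle points themselves. By bond order is meant the Wiberg bond order in the IAO basis, by charge the IAO charge, at B3LYP-D3(BJ)/def2-SVP. I take the carbon dioxide path and the two bonds that break there. The calculation finds C6-C3 at 1.80 Å and C2-O7 at 2.13 Å at the transition state of the loss of carbon dioxide path. C2-O7 is further along than C6-C3 at the transition state of the loss of carbon dioxide path. I also place this saddle point along its path: the transition state of the loss of carbon dioxide path is central.

I turn to the ketene path and its two breaking bonds. The optimised structure has C6-C2 at 2.11 Å and O7-C3 at 2.04 Å at the transition state of the loss of a ketene path. I place this one along its path too: the transition state of the loss of a ketene path is late.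

With both saddle points in hand, I set the two heights side by side. In the calculation, the barrier in electronic energy above the reactant at its lowest located minimum at ωB97M-V/def2-TZVP//B3LYP-D3(BJ)/def2-SVP in the gas phase of the loss of carbon dioxide path lies 15.7 kcal/mol below that of the loss of a ketene path. The loss of carbon dioxide path is favoured over the loss of a ketene path, of the paths computed. Then I look at the product sides. Here the reaction energy in electronic energy between the separate, relaxed molecules of the two sides at ωB97M-V/def2-TZVP//B3LYP-D3(BJ)/def2-SVP in the gas phase on the loss of a ketene path, 39.9 kcal/mol, is higher than that on the loss of carbon dioxide path, -6.5 kcal/mol. I go back to the pair of barriers once more, and the barrier in electronic energy above the reactant at its lowest located minimum at B3LYP-D3(BJ)/def2-SVP in the gas phase on the loss of carbon dioxide path, 40.3 kcal/mol, is lower than that on the loss of a ketene path, 57.3 kcal/mol.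

What sets the two transition states apart? I go round the ring one atom at a time. I begin at the ring oxygen, where the charge on O7 at the transition state of the loss of a ketene path, -0.52 e, and that at the transition state of the loss of carbon dioxide path, -0.51 e, are about the same. Moving on to the carbon with the two methyl groups, the charge on C6 at the transition state of the loss of carbon dioxide path, -0.06 e, is more positive than that at the transition state of the loss of a ketene path, -0.09 e. By this measure, the forecaster's guess that C6 would carry positive character on the ketene path does not hold. At the carbonyl carbon, the charge on C3 at the transition state of the loss of a ketene path, 0.47 e, is more negative than that at the transition state of the loss of carbon dioxide path, 0.58 e. That leaves the carbon with the dimethoxymethyl group, and there the charge on C2 at the transition state of the loss of carbon dioxide path, 0.08 e, is more negative than that at the transition state of the loss of a ketene path, 0.21 e.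

Does the charge on C2 at the transition state go along with the barrier here?

In this pair the lower barrier in electronic energy above the reactant at its lowest located minimum at ωB97M-V/def2-TZVP//B3LYP-D3(BJ)/def2-SVP in the gas phase goes with the less positive charge on C2 at the transition state.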